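Can you walk me along the path of this reaction from start to finish?

Gladly, and we begin at the reactant end of the path, where every bond is still in place: `CC[C:1]1=[C:6](C)[N:2](C)[C:9](=[O:7])[C:3]1=O`. The reactant is a five-membered ring. Going round it from N2 we meet C9, C3, C1 and C6, and C6 is joined back to N2. N2 carries a methyl group, C6 carries a methyl group and C1 carries an ethyl group. C9 carries O7 as a carbonyl oxygen, C3 carries a carbonyl oxygen of its own, and C1 and C6 share the ring's double bond.

Now read the whole change as drawn: `CC[C:1]1=[C:6](C)[N:2](C)[C:9](=[O:7])[C:3]1=O>>CC[C:1](/[C:6](C)=[N:2]/C)=[C:3]=O.[C-:9]#[O+:7]`. As drawn, from left to right, this step is a loss of carbon monoxide from a pyrrole-2,3-dione to an imidoylketene.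

Take the drawing one atom at a time. On the right side, C9 and O7 stand alone as carbon monoxide, so C9 has lost both of its ring neighbours. That means N2-C9 breaks and C9-C3 breaks, and the ring is open. The remaining chain has to make up its bonds: N2-C6 rises to a double bond, C1-C6 drops to a single bond, and C3-C1 rises to a double bond, which leaves C3 in the ketene end with its oxygen; in the carbon monoxide, C9-O7 rises to a triple bond. No new bond forms between atoms that were apart in the reactant.

Two conventions come in here, one for energies and one for bonds. What follows is electronic energy at B3LYP-D3(BJ)/def2-SVP in the gas phase wherever nothing else is named, with each barrier counted from the minimum at the reactant end of the path. Bond orders are Wiberg bond orders in the IAO basis.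

Start the walk at C9, the atom where both breaking bonds meet: 25% into the stretch of the path in which the bonds change, the electronic energy at B3LYP-D3(BJ)/def2-SVP in the gas phase stands at 30.0 kcal/mol above the minimum at the reactant end of the path; N2-C9 is 1.59 Å long (bond order 0.88), C9-C3 is 1.97 Å long (0.62). The path has a single stage.

Where on the path does the transition state lie? The transition state lies at 60% of the stretch of the path in which the bonds change. How high does it stand? The climb to it comes out as a barrier in electronic energy above the minimum at the reactant end of the path at B3LYP-D3(BJ)/def2-SVP in the gas phase that comes to 51.4 kcal/mol. Beside that stands a barrier in electronic energy above the minimum at the reactant end of the path at ωB97M-V/def2-TZVP//B3LYP-D3(BJ)/def2-SVP in the gas phase that comes to 48.7 kcal/mol. How far have the bond changes come at that point? Judged by how far the bond changes have come at the transition state, 76% on average (under 40% early, over 60% late), the transition state is late; the per cent of the stretch says where it lies on the way, which is another measure.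

Now go back to C9 and its two bonds, N2-C9 and C9-C3: 100% into the stretch of the path in which the bonds change, the electronic energy at B3LYP-D3(BJ)/def2-SVP in the gas phase stands at 47.1 kcal/mol above the minimum at the reactant end of the path; N2-C9 is 2.50 Å long (bond order 0.12), C9-C3 is 2.85 Å long (0.02). At 100% of that stretch the path is not yet at its end: the energy there lies 4.3 kcal/mol above the minimum at the product end of the path. The calculation puts the step at a 42.8 kcal/mol reaction energy in electronic energy between the minima at the two ends of the path at B3LYP-D3(BJ)/def2-SVP in the gas phase. B3LYP-D3(BJ)/def2-SVP puts this step's reaction energy too high: on the same geometries ωB97M-V/def2-TZVP gives +33.9 kcal/mol.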